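Question: in the step `C[B:2](C)[CH2:7]/[CH:4]=[CH:8]\C(F)(F)F>>C[B:2](C)[C@@H:8](C(F)(F)F)[CH:4]=[CH2:7]`, which bonds are made and broken, what sits at the reacting atoms, and what is the barrier of the step in two kinds of calculation?

The step drawn here, read from left to right, is a 1,3-borotropic shift of an allylboron compound.

The bond to be made is B2-C8, and the bond to be broken is B2-C7. One bond forms and one breaks, both at boron. The two other changes lie in the carbon chain: C7-C4 rises to a double bond, and C4-C8 drops to a single bond.

The reactant is a neutral open-chain molecule, built from a boron atom and a chain of three carbons. B2 bears two methyl groups and C7, and it carries no formal charge. C7 is a methylene carbon, bonded to B2 and to C4. C4 bears one hydrogen and is joined to C8 by the double bond of the reactant. C8 bears one hydrogen and the trifluoromethyl group. Across that double bond the drawing places C7 and the trifluoromethyl group on the same side. The reactant as drawn has no stereocentre. The two methyl groups on boron and the three fluorines take part in none of the changing bonds.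

In the product, B2 bears its two methyl groups and C8. C8 now bears B2, C4, one hydrogen and the trifluoromethyl group; these four different groups make it a stereocentre, and the drawing gives it one configuration. C7 is now a terminal methylene carbon, doubly bonded to C4.

The geometries come from B3LYP-D3(BJ)/def2-SVP; the barriers, electronic energies in the gas phase, count from the reactant at its lowest located minimum.

14.5 kcal/mol at M06-2X/def2-TZVP, 16.4 kcal/mol at ωB97M-V/def2-TZVP: this step's barrier moves by +1.9 kcal/mol between the two.

Among the 47 steps of its class computed alike the median move is +1.5 kcal/mol; between +1.2 kcal/mol and +1.7 kcal/mol lie eight of ten: this step lies over the upper end of that span.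

The barrier at M06-2X/def2-TZVP with the class's median added came within 0.3 kcal/mol of the barrier at ωB97M-V/def2-TZVP in eight of ten or more of these steps: allow for as much on a next step of the class.

Held against this step: the sum, 16.0 kcal/mol, lies 0.4 kcal/mol from the barrier at ωB97M-V/def2-TZVP, 16.4 kcal/mol: outside the allowance.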